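What bonds change in the step `C[S@@:5]([CH2:6][CH:9]=[CH2:1])=[N:4]S(=O)(=O)c1ccoc1>>C[S:5][N:4](S(=O)(=O)c1ccoc1)[CH2:1][CH:9]=[CH2:6]`, in what sequence do they change, and how high is the barrier?

S5 carries a methyl group and the allyl chain, and it is double-bonded to N4. N4 bears the sulfonyl group, whose sulfur holds the furan ring. The allyl chain is attached to S5 through the methylene C6, which is joined to C9, and C9 is double-bonded to the terminal carbon C1. C1-N4 forms and C6-S5 breaks; C9-C6 rises to a double bond, and C1-C9 and S5-N4 each drop to a single bond. The step drawn here, read from left to right, is a [2,3] rearrangement of an allyl sulfilimine to an N-allyl sulfenamide.

The forecaster pictured all of this happening through one transition state with no intermediate, and it expected a path in a single stage. The forecaster reasoned that the sulfonyl group on N4 would slow bond formation at C1. It argued that the same group would also weaken the sulfur-nitrogen double bond and stabilise the charge developing as C6-S5 stretches. The forecaster judged that these two effects would fix the height of the barrier. The forecaster thought C6-S5 would stretch easily, while C1-N4 would need C1 to come within bonding reach. It concluded that C6-S5 would loosen before C1-N4 had substantially formed. The forecaster assumed a strongly exothermic step, and it inferred that the transition state should lie early.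

Now to the calculation. Unless something else is named, barriers are counted from the minimum at the reactant end of the path and given in electronic energy, in the gas phase, at B3LYP-D3(BJ)/def2-SVP. The charges are IAO charges and the bond orders are of Wiberg's kind, in the IAO basis.

Where does the transition state lie? The transition state lies at 46% of the stretch of the path in which the bonds change. For C1-N4 and C6-S5, the point at 46% of the stretch of the path in which the bonds change has an electronic energy at B3LYP-D3(BJ)/def2-SVP in the gas phase of 14.5 kcal/mol above the minimum at the reactant end of the path, with 2.40 Å for C1-N4 (bond order 0.25), 2.42 Å for C6-S5 (0.41).

The calculation gives a 24.7 kcal/mol barrier in electronic energy above the minimum at the reactant end of the path at ωB97M-V/def2-TZVP//B3LYP-D3(BJ)/def2-SVP in the gas phase. The path itself has a 14.5 kcal/mol barrier in electronic energy above the minimum at the reactant end of the path at B3LYP-D3(BJ)/def2-SVP in the gas phase. The blind forecast of 21.0 kcal/mol for the barrier in electronic energy above the minimum at the reactant end of the path at B3LYP-D3(BJ)/def2-SVP in the gas phase came out 6.5 kcal/mol too high.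

Do C1-N4 and C6-S5 change together or one after the other? The blind forecast that C6-S5 would change before C1-N4 along the path holds: along the path C1-N4 lags behind C6-S5. C6-S5 is half changed at 44% of the stretch of the path in which the bonds change, and C1-N4 is half changed at 67% of that stretch. The blind forecast that the transition state would be early holds: the two forming and breaking bonds have made 38% of their change in bond order at the transition state, on average: by that measure (under 40% early, over 60% late) it is early; where it lies on the way, in per cent of the stretch, is another measure. Over the whole path, the blind forecast that the path would run in one stage holds: the path has a single stage.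

Then, for C1-N4 and C6-S5 again, the point at 98% of the stretch of the path in which the bonds change has an electronic energy at B3LYP-D3(BJ)/def2-SVP in the gas phase of 6.8 kcal/mol below the minimum at the reactant end of the path, with 1.58 Å for C1-N4 (bond order 0.89), 2.86 Å for C6-S5 (0.04). The path goes on beyond the point at 98% of that stretch: the energy there is still 17.6 kcal/mol above the minimum at the product end of the path. The step has a -24.4 kcal/mol reaction energy in electronic energy between the minima at the two ends of the path at B3LYP-D3(BJ)/def2-SVP in the gas phase. A basis as small as def2-SVP describes oxidised sulfur poorly. B3LYP-D3(BJ)/def2-SVP puts this step's reaction energy too low: on the same geometries ωB97M-V/def2-TZVP gives -17.4 kcal/mol.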